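The two reactions share one framework and differ in a single group, drawn here for the cyanomethyl member, `C[C:5](C)([CH2:6]CC#N)[N+:4](C)(C)[O-:3]>>C[C:5](C)=[CH:6]CC#N.C[N:4](C)[OH:3]`, and for the cyano member, `C[C:5](C)([CH2:6]C#N)[N+:4](C)(C)[O-:3]>>C[C:5](C)=[CH:6]C#N.C[N:4](C)[OH:3]`. N4 bears the formal positive charge and carries two methyl groups, C5 and O3, and O3 bears the formal negative charge. C5 carries two methyl groups of its own and stands between N4 and C6. C6 holds H6 and the group that varies. In the cyano member the cyano group stands directly on C6; in the cyanomethyl member a methylene lies between C6 and the cyano group. As drawn, H6-O3 forms, H6-C6 breaks and C5-N4 breaks, all in the same step, while C6-C5 rises to a double bond. The change therefore sits on a reacting atom, one that gives up its hydrogen and becomes an alkene carbon.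

Two questions are open. How high is the barrier in each member? And which of the bonds at the transition state differ between the two? For the energies, unless the sentence names something else, read every energy as electronic energy at ωB97M-V/def2-TZVP on geometries from B3LYP-D3(BJ)/def2-SVP in the gas phase and every barrier as measured from the reactant at its lowest located minimum. In the calculation, from the cyanomethyl member to the cyano member the barrier in electronic energy above the reactant at its lowest located minimum at ωB97M-V/def2-TZVP//B3LYP-D3(BJ)/def2-SVP in the gas phase goes down by 8.5 kcal/mol, from 25.7 kcal/mol to 17.2 kcal/mol.

Now the two transition states, bond by bond. Where the progress of a bond comes up, by bond order is meant the Wiberg bond order in the IAO basis, at B3LYP-D3(BJ)/def2-SVP. The varied group stands on C6. The next bond to ask about is H6-C6, and the optimised structures answer for it: H6-C6 at the transition state of the cyano member, 1.37 Å, is longer than that bond at the transition state of the cyanomethyl member, 1.30 Å. The same hydrogen is on its way to O3. At that end of its transfer, H6-O3 at the transition state of the cyano member, 1.24 Å, is shorter than that bond at the transition state of the cyanomethyl member, 1.30 Å. How do the two bonds at H6 compare within each member? At the transition state of the cyanomethyl member, H6-C6 and H6-O3 are about equally far along, and H6-C6 and H6-O3 are about equally far along at the transition state of the cyano member. Across the pair, the two members are about the same in the share of its change in bond order that H6-O3 has made and the share of its change in bond order that H6-C6 has made, all at the transition state.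

That leaves C5-N4, the bond one atom away from the varied position. For its length in the calculation, C5-N4 at the transition state of the cyanomethyl member, 2.19 Å, is longer than that bond at the transition state of the cyano member, 1.94 Å. Its progress is the other measure to read, and here the share of its change in bond order that C5-N4 has made at the transition state of the cyano member, 37%, is smaller than that at the transition state of the cyanomethyl member, 56%. Along the path as a whole, the transition state is central in both members. Where does the step end? For the two sides, the reaction energy in electronic energy between the separate, relaxed molecules of the two sides at ωB97M-V/def2-TZVP//B3LYP-D3(BJ)/def2-SVP in the gas phase for the cyano member, 0.9 kcal/mol, is lower than that for the cyanomethyl member, 4.6 kcal/mol.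

Does the H6-C6 distance at the transition state go along with the barrier in this pair?

In this pair the lower barrier in electronic energy above the reactant at its lowest located minimum at ωB97M-V/def2-TZVP//B3LYP-D3(BJ)/def2-SVP in the gas phase goes with the longer H6-C6 distance at the transition state.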